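I start at the reactant end of the path, with the reaction as drawn: `CC(C)/[CH:5]=[S+:2]/[O-:8].CS(=O)(=O)[C:7](C)=[CH2:1]>>CC(C)[C@@H:5]1[S:2][O:8][CH2:1][C@:7]1(C)S(C)(=O)=O`. The step drawn here, read from left to right, is a 1,3-dipolar cycloaddition of a sulfine (a thiocarbonyl oxide) to an alkene.

I take the left partner. C5 carries an isopropyl group and one hydrogen. C5 is double-bonded to S2. S2 carries the formal plus charge. O8 is bonded to S2 and carries the formal minus charge. So the two charges stand on neighbouring atoms.

I take the right partner. C7 carries a methyl group and a methylsulfonyl group. C7 is double-bonded to C1. C1 is a methylene end with two hydrogens.

Now the right-hand side of the arrow. The product is a five-membered ring. Going round it I meet C5, S2, O8, C1 and C7. C5 keeps its isopropyl group. C7 keeps its methyl group and its methylsulfonyl group. The formal charges are gone.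

I count the bonds. Two bonds form: C5-C7 and O8-C1. C5-S2 drops to a single bond. C7-C1 drops to a single bond. C7 ends with four heavy neighbours: the methyl carbon, the sulfonyl sulfur, C1 and C5.

The transition state is endo in the calculation, and its reacting atoms form a ring of five atoms.

Two conventions come next. Energies are given in electronic energy at B3LYP-D3(BJ)/def2-SVP in the gas phase, unless something else is named, and a barrier is counted from the complex of the two partners. By bond order is meant the Wiberg bond order in the IAO basis, by charge the IAO charge.

The pairs to watch are C5 with C7 and O8 with C1. How long are C5-C7 and O8-C1 at the point I take now? 25% into the stretch of the path in which the bonds change, the electronic energy at B3LYP-D3(BJ)/def2-SVP in the gas phase stands at 10.3 kcal/mol above the complex of the two partners; C5-C7 is 2.63 Å long (bond order 0.11), O8-C1 is 2.18 Å long (0.20).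

Now the top of the path. How high is it? In the calculation the climb comes out as a 15.3 kcal/mol barrier in electronic energy above the complex of the two partners at B3LYP-D3(BJ)/def2-SVP in the gas phase. Beside it stands a 23.6 kcal/mol barrier in electronic energy above the complex of the two partners at ωB97M-V/def2-TZVP//B3LYP-D3(BJ)/def2-SVP in the gas phase.

Where does the transition state lie? The transition state lies at 49% of the stretch of the path in which the bonds change. Judged by how far the bond changes have come, the transition state is central.

How many stages does the path have? The path runs in one stage.

Do the two new bonds change together or one after the other? C5-C7 reaches half of its change at 61% of the stretch of the path in which the bonds change. O8-C1 reaches half of its change at 50% of that stretch.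

I go past the transition state and look at C5-C7 and O8-C1 again. 97% into the stretch of the path in which the bonds change, the electronic energy at B3LYP-D3(BJ)/def2-SVP in the gas phase stands at 11.9 kcal/mol below the complex of the two partners; C5-C7 is 1.82 Å long (bond order 0.87), O8-C1 is 1.43 Å long (0.96). The point at 97% of that stretch is not the path's end: its energy stands 14.3 kcal/mol above the minimum at the product end of the path. For the whole step the calculation gives a -26.2 kcal/mol reaction energy in electronic energy between the minima at the two ends of the path at B3LYP-D3(BJ)/def2-SVP in the gas phase. A basis as small as def2-SVP describes oxidised sulfur poorly. With the geometries unchanged, a better level, ωB97M-V/def2-TZVP, gives this step a reaction energy of -20.6 kcal/mol.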